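I want the bonds first, and I read them off the step. `[Rh+2:4]<-1<-2<-3<-4([O:1]C(=[O:2])C)(<-[n:5]5c(ccc6c5nccc6)-c5cccc[cH:6]5)<-[cH]5[cH]1[cH-]2[cH]4[cH]53>>[Rh+2:4]1<-2<-3<-4<-5(<-[cH]6[cH]2[cH]3[cH-]5[cH]64)(<-[n:5]2c(ccc3cccnc23)-c2[c:6]1cccc2)<-[O:1]=C([OH:2])C` In the drawing Rh4-C6 and H6-O2 form while C6-H6 breaks. The step is a carbon-hydrogen cleavage at rhodium in which a bound carboxylate takes the hydrogen. What sits on the metal? In the starting complex Rh4 carries cyclopentadienyl and acetate. Rh4 also holds N5 of a naphthyridine, and a phenyl ring hangs on the carbon beside N5. That phenyl ring carries C6 and H6. OrbMol v2 (a neural network potential) provided the geometries and energies. The drawing leaves it out, but at the start C6 is in contact with Rh4. The start is the form with one arm of the carboxylate free, and the cost of getting there from the chelate is not counted. I trace the path of H6. It crosses a six-membered ring of Rh4, C6, H6, O2, the acetate carbon and O1. In the end form the acetate has become acetic acid, still on Rh4 through O1. C6 and N5 then complete a five-membered ring around Rh4. The system is a singly charged cation, treated without a counterion.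

A forecast came first, and it saw a note on the starting form, the drawing and the kind of step, and no number. The forecaster reasoned that the start was already far along the path, with C6 on the cationic metal and O2 near H6, and that the barrier left out the cost of bringing the ring up and opening the carboxylate. What remained was mainly the passage of H6 from C6 to O2 inside a six-membered arrangement, which it took to be easy on a strongly electrophilic metal backed by the electron-rich ring and the chelating nitrogen. It allowed that the second nitrogen of the naphthyridine might stabilise the start somewhat, and it settled on a modest barrier. For the end it weighed the new metal-aryl bond, the planar five-membered metallacycle and the new oxygen-hydrogen bond against the lost carbon-hydrogen bond and a metal-oxygen bond that it mistakenly counted as lost (the drawing keeps it as a dative bond), found that these terms almost cancelled, and let relief of the strained side-on contact tip the balance slightly toward the product. At the transition state it pictured a metal-carbon bond almost formed, the carbon being near the metal already, and a C6-H6 bond clearly stretched yet unbroken, with the hydrogen midway and somewhat nearer carbon.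

Now the calculation. I take the forming bond first. Rh4-C6 is 2.52 Å in the first minimum, 2.22 Å in the transition state and 2.02 Å in the second minimum. The forecast of 2.17 Å for Rh4-C6 at the saddle was 0.05 Å too short. Then the breaking bond. C6-H6 moves from 1.09 Å in the first minimum to 1.27 Å at the saddle. On C6-H6 at the saddle the forecaster offered 1.33 Å, which is 0.06 Å too long. I track the hydrogen onto its new partner. H6-O2 moves from 1.41 Å in the transition structure to 0.98 Å in the second minimum. The angle C6-H6-O2 measures 163° at the saddle. Then the frame around the metal. Rh4-O1 goes from 2.02 Å through 2.07 Å in the transition state to 2.14 Å. Rh4-N5 is 2.09 Å at all three points. The angle O1-Rh4-C6 is 101° at the saddle point. The angle N5-Rh4-C6 passes from 78° at the transition state to 79° in the second minimum.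

Energies next. OrbMol v2 aims to copy ωB97M-V/def2-TZVPD, and a small network trained at that level on like steps corrected the electronic energies. Zero-point energy is left out of the electronic energies, while a hydrogen moves in this step. Gas-phase electronic energy is meant, counted from the first minimum. The path makes a climb of 5.2 kcal/mol to the saddle point. The path was followed from one initial conformer. The forecast of 9.0 kcal/mol for the barrier came out 3.8 kcal/mol too high. Counted from the start, the final form is 15.4 kcal/mol lower. For the end minus the start the guess was -3.0 kcal/mol, 12.4 kcal/mol too high.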